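`C/[N:6]=[CH:7]/C.C#[C:2][NH:8]C`

Let us start with the bonds. N8-C7 forms and C2-N6 forms, while N8-C2 breaks. You can read that off the two molecules as drawn. One is `C/[N:6]=[CH:7]/C`, in which N6 and C7 share a double bond. The other is `C#[C:2][NH:8]C`, in which N8 sits on the alkyne carbon C2 and also carries a methyl group and a hydrogen. In the product `C#[C:2][N:6](C)[C@H:7](C)[NH:8]C` the alkynyl group stands on N6, and N8, still with its methyl group and its hydrogen, stands on C7. What happens to C7-N6 itself? It drops to a single bond. So the aminoalkyne has been split at N8-C2 and its two parts have been placed on the two ends of the imine.

Which atoms have to meet at the saddle point? C2, N6, C7 and N8, and there the reacting atoms form a ring of four atoms. The saddle point and the minima on both sides of it were optimised at B3LYP-D3(BJ)/def2-SVP in the gas phase; each other level named below is a single point on those structures.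

Now you can ask the questions that matter. How high is the barrier for this exchange? And how does the number differ when the level is changed? A word on conventions: what follows is electronic energy at B3LYP-D3(BJ)/def2-SVP in the gas phase wherever nothing else is named, with each barrier counted from the separated molecules. The geometry's own level yields a barrier in electronic energy above the separated molecules at B3LYP-D3(BJ)/def2-SVP in the gas phase that comes to 47.1 kcal/mol.

What does the dispersion term do here? Take it away, and the calculation finds a barrier in electronic energy above the separated molecules at B3LYP/def2-SVP//B3LYP-D3(BJ)/def2-SVP in the gas phase that comes to 54.5 kcal/mol. Put as a shift, at B3LYP-D3(BJ)/def2-SVP, in electronic energy, the D3(BJ) dispersion term lowers the barrier, counted from the separated molecules, by 7.3 kcal/mol.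

Next comes another level, and you get a barrier in electronic energy above the separated molecules at M06-2X/def2-TZVP//B3LYP-D3(BJ)/def2-SVP in the gas phase that comes to 56.6 kcal/mol. Against the starting value, going from B3LYP-D3(BJ)/def2-SVP to M06-2X/def2-TZVP//B3LYP-D3(BJ)/def2-SVP, in electronic energy in the gas phase, raises the barrier, counted from the separated molecules, by 9.5 kcal/mol.

One level remains, and for it the single points come out with a barrier in electronic energy above the separated molecules at ωB97M-V/def2-TZVP//B3LYP-D3(BJ)/def2-SVP in the gas phase that comes to 54.6 kcal/mol. How does that stand against the geometry's own level? Here going from B3LYP-D3(BJ)/def2-SVP to ωB97M-V/def2-TZVP//B3LYP-D3(BJ)/def2-SVP, in electronic energy in the gas phase, raises the barrier, counted from the separated molecules, by 7.5 kcal/mol.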